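Both paths start from one and the same molecule, `N#Cc1ccc([C@@H:7]([CH:1]=[CH2:2])[S:4][C:8]#[N:6])cc1`. C7 carries the aryl ring with its cyano group, a vinyl group made of C1 and C2, and the sulfur S4. S4 in turn is bonded to C8, and C8 is tied to N6 by a triple bond. C7 is drawn as a stereocentre, and that centre is gone in both products.

Both paths also do the same bond work: N6-C2 forms and S4-C7 breaks. In the same step, C8-S4 rises to a double bond, C7-C1 rises to a double bond and C1-C2 drops to a single bond. The carbon-nitrogen triple bond ends up as a double bond. At each transition state the reacting atoms form a ring of six atoms: C7, C1, C2, N6, C8 and S4. In plain terms, the group on sulfur swings across the allyl unit and lands through its nitrogen at the other end.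

The list of bonds is therefore no help in telling the paths apart, and the new alkene is where they part. The double bond between C7 and C1 can come out two ways. On one path the product is the Z-alkene, `N#Cc1ccc(/[CH:7]=[CH:1]\[CH2:2][N:6]=[C:8]=[S:4])cc1`, with the aryl ring and C2 on the same side of that double bond. On the other path it is the E-alkene, `N#Cc1ccc(/C=C/CN=C=S)cc1`, with those two on opposite sides.

Anyone planning to make either compound has plain questions here. How high is the barrier on each path? How do the two products compare in energy? What sets the two transition states apart?

Energies come next. What follows is electronic energy at ωB97M-V/def2-TZVP on geometries from B3LYP-D3(BJ)/def2-SVP in the gas phase wherever nothing else is named, with each barrier counted from the reactant at its lowest located minimum. For the climb from the shared reactant to each transition state, going from the E-alkene path to the Z-alkene path raises the barrier in electronic energy above the reactant at its lowest located minimum at ωB97M-V/def2-TZVP//B3LYP-D3(BJ)/def2-SVP in the gas phase by 3.4 kcal/mol, from 22.3 kcal/mol to 25.7 kcal/mol. On these barriers, the E-alkene path is favoured over the Z-alkene path, of the paths computed. Turning to the two products, the reaction energy in electronic energy between the reactant and the product, each at its lowest located minimum at ωB97M-V/def2-TZVP//B3LYP-D3(BJ)/def2-SVP in the gas phase on the Z-alkene path, -6.5 kcal/mol, is higher than that on the E-alkene path, -8.8 kcal/mol.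

Now for the transition states themselves. For how far each bond has changed, the bond orders are of Wiberg's kind, in the IAO basis, at B3LYP-D3(BJ)/def2-SVP. Where along its path does each saddle point stand? In the calculation, the transition state is central in both paths. Which has come further on each path, the breaking bond or the forming bond? At the Z-alkene transition state, S4-C7 is further along than N6-C2, and S4-C7 is further along than N6-C2 at the E-alkene transition state. Do the distances and the progress of those two bonds tell the paths apart? Side by side, the two paths are about the same in the N6-C2 distance, the S4-C7 distance, the mean share of their change in bond order that the two forming and breaking bonds have made and the synchronicity, all at the transition state. One last comparison goes back to the method that built the structures: the barrier in electronic energy above the reactant at its lowest located minimum at B3LYP-D3(BJ)/def2-SVP in the gas phase on the Z-alkene path, 15.3 kcal/mol, is higher than that on the E-alkene path, 12.2 kcal/mol.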